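This discussion takes up two members of one reaction at the outset: the 4-pyridyl member, `C[C:5]1=[N+:2]([O-:4])CCC1.c1cc([C:1]#[CH:3])ccn1>>C[C@:5]12CCC[N:2]1[O:4][CH:3]=[C:1]2c1ccncc1`, and the (methoxycarbonyl)methyl member, `C[C:5]1=[N+:2]([O-:4])CCC1.COC(=O)C[C:1]#[CH:3]>>COC(=O)C[C:1]1=[CH:3][O:4][N:2]2CCC[C@@:5]21C`. Read side by side, the two drawings differ in a single place, the group on C1, and everything else about them is common to all five members of the series. Each member starts from the same partner, `C[C:5]1=[N+:2]([O-:4])CCC1`. This is a five-membered ring in which C5 carries a methyl group and is double-bonded to a positively charged N2, and N2 in turn carries the negatively charged O4. The other partner has a triple bond between C1 and C3, with a hydrogen on C3 and the varied group on C1.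

Two bonds form, C5-C1 and O4-C3, and the reacting atoms C1, C3, O4, N2 and C5 make up a ring of five atoms at the transition state. C5-N2 drops to a single bond, and C1-C3 is drawn as a double bond in the product, with C3 now bound to O4. The new ring shares C5-N2 with the old one, and C5 then carries four groups other than hydrogen.

The varied group sits directly on a reacting atom, C1, the atom that takes up the bond to C5, and C3, the atom that takes up O4, lies next to C1. As drawn, the five groups fall into two sets. In three members the atom on C1 belongs to an unsaturated ring. The 2-furyl member, `[CH:3]#[C:1]c1ccco1`, and the 3-furyl member, `[CH:3]#[C:1]c1ccoc1`, have a five-membered ring with one oxygen, joined at the carbon next to that oxygen in the former and one carbon removed from it in the latter. The 4-pyridyl member has a six-membered ring with one nitrogen, joined at the carbon opposite that nitrogen. In the other two members the atom on C1 is a saturated carbon: in the 1,3-dioxolan-2-yl member, `C#CC1OCCO1`, it bears two ring oxygens, and in the (methoxycarbonyl)methyl member it is a methylene carrying the ester group. The drawings leave the numbers open. How high is each barrier, do the two sets appear in the barriers at all, and which other quantity changes from member to member along with the barrier?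

The setting, unless another is named: electronic energy, ωB97M-V/def2-TZVP//B3LYP-D3(BJ)/def2-SVP, the gas phase, with a barrier measured from the complex of the two partners. The calculation places the members in rising order of the barrier in electronic energy above the complex of the two partners at ωB97M-V/def2-TZVP//B3LYP-D3(BJ)/def2-SVP in the gas phase: the 4-pyridyl member, 17.2 kcal/mol; the 2-furyl member, 19.3 kcal/mol, and the 1,3-dioxolan-2-yl member, 19.4 kcal/mol, and the 3-furyl member, 20.0 kcal/mol, about the same; the (methoxycarbonyl)methyl member, 23.8 kcal/mol. Those values enclose a range of 6.6 kcal/mol between the lowest and the highest value of the barrier in electronic energy above the complex of the two partners at ωB97M-V/def2-TZVP//B3LYP-D3(BJ)/def2-SVP in the gas phase in the series.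

The quantity to take next is the reaction energy, counted between the two ends of each path. The members stand in rising order of the reaction energy in electronic energy between the minima at the two ends of the path at ωB97M-V/def2-TZVP//B3LYP-D3(BJ)/def2-SVP in the gas phase: the 1,3-dioxolan-2-yl member, -42.0 kcal/mol; the 4-pyridyl member, -40.5 kcal/mol, and the 2-furyl member, -40.4 kcal/mol, about the same; the 3-furyl member, -39.1 kcal/mol, and the (methoxycarbonyl)methyl member, -38.5 kcal/mol, about the same. Does the reaction energy go along with the barrier here?

Among the five members, in four of the five pairs that differ in both, the lower barrier in electronic energy above the complex of the two partners at ωB97M-V/def2-TZVP//B3LYP-D3(BJ)/def2-SVP in the gas phase goes with the lower reaction energy between the minima at the two ends of the path, in the other one with the higher; in two further pairs the barrier differs though the reaction energy does not.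

The transition states themselves have two distances to offer, one for each new bond. For C5-C1, the members run in rising order of the length of C5-C1 at the transition state: the 1,3-dioxolan-2-yl member, 2.27 Å, and the (methoxycarbonyl)methyl member, 2.28 Å, about the same; the 3-furyl member, 2.33 Å, and the 2-furyl member, 2.34 Å, about the same; the 4-pyridyl member, 2.42 Å. Does the C5-C1 distance go along with the barrier?

Among the five members, in every pair that differs in both, the lower barrier in electronic energy above the complex of the two partners at ωB97M-V/def2-TZVP//B3LYP-D3(BJ)/def2-SVP in the gas phase goes with the longer C5-C1 distance at the transition state; in one further pair the barrier differs though that distance does not.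

The members stand, for the other new bond, O4-C3, in rising order of the length of O4-C3 at the transition state: the 4-pyridyl member, 1.83 Å; the 3-furyl member, 1.91 Å; the 2-furyl member, 1.95 Å; the (methoxycarbonyl)methyl member, 2.01 Å, and the 1,3-dioxolan-2-yl member, 2.01 Å, about the same. And does the O4-C3 distance go along with the barrier?

Among the five members, in every pair that differs in both, the lower barrier in electronic energy above the complex of the two partners at ωB97M-V/def2-TZVP//B3LYP-D3(BJ)/def2-SVP in the gas phase goes with the shorter O4-C3 distance at the transition state; in one further pair the barrier differs though that distance does not.

By bond order is meant the Wiberg bond order in the IAO basis, at B3LYP-D3(BJ)/def2-SVP. How far has each new bond come at the transition state? The transition state is early in all five members. The three members with an unsaturated ring on C1 come next. C5-C1 has made 28% of its change in bond order at the transition state of the 2-furyl member, and O4-C3 has made 35% of its change in bond order. C5-C1 has made 27% of its change in bond order at the transition state of the 3-furyl member, and O4-C3 has made 39% of its change in bond order. C5-C1 has made 23% of its change in bond order at the transition state of the 4-pyridyl member, and O4-C3 has made 42% of its change in bond order. Then come the two members with a saturated carbon on C1. C5-C1 has made 32% of its change in bond order at the transition state of the (methoxycarbonyl)methyl member, and O4-C3 has made 33% of its change in bond order. O4-C3 and C5-C1 are about equally far along at the transition state of the (methoxycarbonyl)methyl member. C5-C1 has made 31% of its change in bond order at the transition state of the 1,3-dioxolan-2-yl member, and O4-C3 has made 33% of its change in bond order. At the transition state of the 1,3-dioxolan-2-yl member, O4-C3 and C5-C1 are about equally far along.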